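In `COC(=O)[C:3]#[N+:6][N-:4]C.CO[C:5]#[C:8]C>>COC(=O)[c:3]1[n:6][n:4](C)[c:5](OC)[c:8]1C`, the two bonds to be made are C3-C8 and N4-C5. The step drawn here, read from left to right, is a 1,3-dipolar cycloaddition of a nitrile imine to an alkyne. No bond breaks outright. The nitrile imine is drawn as a chain of C3, N6 and N4: C3 is triple-bonded to N6, which carries the formal positive charge, and N6 is singly bonded to N4, which carries the formal negative charge. C3 bears a methyl ester group through its carbonyl carbon, and N4 bears a methyl group. In the alkyne, C5 and C8 share the triple bond; C5 bears a methoxy group through its oxygen, and C8 bears a methyl group. The new bond C3-C8 joins the ester-bearing carbon of the nitrile imine to the methyl-bearing carbon of the alkyne. The new bond N4-C5 joins the methylated nitrogen to the methoxy-bearing carbon. The product carries neither formal charge, and the former triple bonds C3-N6 and C8-C5 are bonds of its five-membered pyrazole ring, which runs through C3, N6, N4, C5 and C8. As its zero a barrier has the separated molecules; barriers are told in electronic energy, at B3LYP-D3(BJ)/def2-SVP; nothing was optimised in a solvent model: the gas-phase geometries are kept, and the energy in such a model is computed on them as they are. This step's barrier stands at 4.5 kcal/mol in the gas phase and at 7.6 kcal/mol in a conductor-like polarizable continuum model of acetonitrile; that makes a shift of +3.1 kcal/mol. Taking the 341 counted steps of the class together, the barrier shifts by a median of +2.1 kcal/mol, in eight of ten steps by +1.3 kcal/mol to +3.1 kcal/mol; this step, itself counted, lies at the upper edge of that span. With a further step of the class in view, its barrier in the gas phase plus 2.1 kcal/mol stands for the one in the conductor-like model of acetonitrile, the margin being 1.0 kcal/mol (so far does the span reach from its median); the margin takes up the spread of the shift: how near a continuum model comes to a real solvent is another matter. Taking this step as the case, 4.5 kcal/mol plus 2.1 kcal/mol is 6.6 kcal/mol; the calculation in the conductor-like model of acetonitrile gives 7.6 kcal/mol; the gap, 1.0 kcal/mol, lies inside the margin; had nothing been added, 3.1 kcal/mol would lie between the two.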